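`[CH2:2]=[O+:6][O-:1].O=C(c1ccco1)[CH:5]=[CH2:4]`

Which bonds are new, and which are changed, when the carbonyl oxide and the vinyl ketone of this step become one molecule? On the left, C2 is an unsubstituted methylene end double-bonded to the positively charged O6, which carries the negatively charged O1; in the partner, C4 is an unsubstituted methylene end double-bonded to C5, and C5 bears a carbonyl group whose carbon is joined to a furan ring: `[CH2:2]=[O+:6][O-:1].O=C(c1ccco1)[CH:5]=[CH2:4]>>O=C(c1ccco1)[C@@H:5]1[O:1][O:6][CH2:2][CH2:4]1`. As drawn, from left to right, this step is a 1,3-dipolar cycloaddition of a carbonyl oxide to an alkene. The right side is one molecule, a saturated ring of five atoms with two adjacent oxygens in it and the furyl ketone group as its one substituent. Two bonds form. C2-C4 is a new bond between the two methylene carbons, and O1-C5 is a new bond from the terminal oxygen of the carbonyl oxide to the substituted carbon of the alkene. C2-O6 drops to a single bond, and C4-C5 drops to a single bond. The formal charges on O6 and O1 are gone on the product side. C5 is a stereocentre in the product, and the drawing gives it one configuration. Both reaction energies are taken between the separate, relaxed molecules of the two sides, the reactant side's energy being taken off the product side's; throughout this class two molecules become one; energies, geometries and harmonic frequencies alike come from B3LYP-D3(BJ)/def2-SVP, gas phase. The electronic reaction energy of this step, -65.6 kcal/mol, becomes -60.5 kcal/mol with zero-point energy: the correction amounts to +5.1 kcal/mol. Zero-point energy is what vibrations hold even at absolute zero; one molecule made from two has more vibrations than the two had together. Taking every class together, over 22,029 computed steps in which two molecules become one, none larger than 28 non-hydrogen atoms, +4.5 kcal/mol is the median correction, and from +3.4 kcal/mol to +5.6 kcal/mol lie four in five; without a class to go by, the estimate is the electronic reaction energy plus 4.5 kcal/mol, give or take 1.1 kcal/mol. That margin comes from the classes counted, most of them cycloadditions, and holds less often outside them. +5.1 kcal/mol is the median correction of 241 counted steps of this one class; four in five of them lie from +4.5 kcal/mol to +5.5 kcal/mol; this step's own correction lies inside that range. The reaction energy with zero-point energy of a further step of this class is estimated by its electronic reaction energy plus 5.1 kcal/mol, the margin being 0.6 kcal/mol, as far as that range reaches from the median; a margin here is on the correction alone, not on the reaction energy's own accuracy. On this step the coarser rule gives -61.1 kcal/mol against -60.5 kcal/mol computed: 0.6 kcal/mol apart, inside the coarser rule's margin of 1.1 kcal/mol. The class's rule on this step: -65.6 kcal/mol plus 5.1 kcal/mol gives -60.5 kcal/mol, which is the computed value to the tenth; of the two the class's rule lands nearer.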